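In `CC(=O)[CH:4]=[N+:3]=[N-:8]` the diazo carbon C4 carries an acetyl group and is joined through N3 to the terminal nitrogen N8. In `C/[CH:7]=[CH:1]/OC` the alkene carbon C1 bears a methoxy group and its neighbour C7 a methyl group, the two lying trans across the double bond. The product `CO[C@@H:1]1[C@@H:7](C)[N:8]=[N:3][C@H:4]1C(C)=O` is a five-membered ring in which N3 and N8 are drawn with a double bond between them. To reach it, C4-C1 forms and N8-C7 forms, while C1-C7 and C4-N3 each drop to a single bond.

The forecaster reasoned that the acetyl group would pull electron density out of the dipole and that the methoxy group would push density into the alkene. It reasoned that the empty orbital of the dipole should count and should be largest on N8, and that C7 should be the nucleophilic end of the alkene. The pairing of N8 with C7 and of C4 with C1 was thought to be the electronically matched one, and this match was expected to bring the barrier below that of an unsubstituted pair. For the reaction energy, the forecaster argued that trading two pi bonds for two sigma bonds should release much energy. It thought that the lost conjugation of the acetyl group with the diazo unit would take some of that release back.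

A convention is needed at this point: unless something else is named, an energy here is an electronic energy at ωB97M-V/def2-TZVP on geometries from B3LYP-D3(BJ)/def2-SVP in the gas phase, and a barrier is counted from the separated molecules. For this saddle point, whose reacting atoms form a ring of five atoms and whose acetyl carbonyl group lies s-cis to the C4-N3 bond, the calculation finds a barrier in electronic energy above the separated molecules at ωB97M-V/def2-TZVP//B3LYP-D3(BJ)/def2-SVP in the gas phase that comes to 24.7 kcal/mol. The blind forecast of 17.0 kcal/mol for the barrier in electronic energy above the separated molecules at ωB97M-V/def2-TZVP//B3LYP-D3(BJ)/def2-SVP in the gas phase was 7.7 kcal/mol too low. On the energy balance of the two sides, the blind forecast of -32.0 kcal/mol for the reaction energy in electronic energy between the separate, relaxed molecules of the two sides at ωB97M-V/def2-TZVP//B3LYP-D3(BJ)/def2-SVP in the gas phase was 2.8 kcal/mol too low.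

The same saddle point can be quoted in other kinds of energy. Zero-point energy is the vibrational energy that a molecule keeps even in its lowest vibrational state. With that term included, going from electronic energy to electronic energy with zero-point energy at B3LYP-D3(BJ)/def2-SVP in the gas phase raises the barrier, counted from the separated molecules, by 1.1 kcal/mol. For the next kind, going from electronic energy to enthalpy at B3LYP-D3(BJ)/def2-SVP in the gas phase moves the barrier, counted from the separated molecules, by 0.6 kcal/mol, which counts as about the same. The free energy is a different matter: going from electronic energy to free energy (harmonic, 1 atm) at B3LYP-D3(BJ)/def2-SVP in the gas phase raises the barrier, counted from the separated molecules, by 14.0 kcal/mol. With the low modes treated after Grimme, the optimised structures yield a barrier in free energy (low modes after Grimme, 1 atm) above the separated molecules at ωB97M-V/def2-TZVP//B3LYP-D3(BJ)/def2-SVP in the gas phase that comes to 39.2 kcal/mol. At the other standard state the corresponding quantity is a barrier in free energy (low modes after Grimme, 1 M) above the separated molecules at ωB97M-V/def2-TZVP//B3LYP-D3(BJ)/def2-SVP in the gas phase that comes to 37.3 kcal/mol.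

There remains the level of theory on fixed geometries: the barrier in electronic energy above the separated molecules in the gas phase, always with the saddle point and the minima on both sides as optimised at B3LYP-D3(BJ)/def2-SVP, comes to 19.4 kcal/mol at B3LYP-D3(BJ)/def2-SVP, 24.2 kcal/mol at ωB97X-D/6-311+G(d,p), 23.3 kcal/mol at ωB97X-D/def2-SVP and 24.7 kcal/mol at ωB97M-V/def2-TZVP. Against the geometry's own level, going from B3LYP-D3(BJ)/def2-SVP to ωB97X-D/def2-SVP//B3LYP-D3(BJ)/def2-SVP, in electronic energy in the gas phase, raises the barrier, counted from the separated molecules, by 3.9 kcal/mol. With the other basis set, going from B3LYP-D3(BJ)/def2-SVP to ωB97X-D/6-311+G(d,p)//B3LYP-D3(BJ)/def2-SVP, in electronic energy in the gas phase, raises the barrier, counted from the separated molecules, by 4.8 kcal/mol.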